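`C[Si](C)(C)[C:7](C)=[N+:4]=[N-:2].Br[C:6]#[CH:9]`

Five atoms make up the ring in which the bonds change, C7, N4 and N2 from one molecule and C6 and C9 from the other: `C[Si](C)(C)[C:7](C)=[N+:4]=[N-:2].Br[C:6]#[CH:9]>>C[Si](C)(C)[C@:7]1(C)[N:4]=[N:2][C:6](Br)=[CH:9]1`. The first molecule is a diazo compound. Its carbon, C7, is double-bonded to N4, which bears the positive charge, and N4 is double-bonded to the end nitrogen N2, which bears the negative charge. C7 carries a methyl group and a trimethylsilyl group, and no hydrogen. The second molecule is bromoacetylene, a two-carbon alkyne with a triple bond between C6 and C9. C6 carries the bromine and C9 carries the one hydrogen. Two bonds form in this step. The diazo carbon C7 joins the hydrogen-bearing alkyne carbon in the new bond C7-C9, and the end nitrogen joins the bromine-bearing alkyne carbon in the new bond N2-C6. In the same step, C7-N4 drops to a single bond and C9-C6 drops to a double bond. The product has a new ring of five atoms, in which C7 is a saturated carbon bearing the methyl group, the trimethylsilyl group, N4 and C9. The numbers of 31 reactions of our own computing, each, as drawn, a 1,3-dipolar cycloaddition of a diazo compound to an alkyne, stand together on a card (a summary in numbers, counted over reactions of one class) of this reaction's class; they all pair a diazo compound with a terminal alkyne; where a reaction has more than one path, the card counts the one that bonds the substituted carbon of the alkyne to the nitrogen end of the dipole. A barrier counts from the separated molecules; all energies are electronic, at ωB97M-V/def2-TZVP//B3LYP-D3(BJ)/def2-SVP in the gas phase. Eight of ten barriers of the card lie between 10.4 kcal/mol and 18.7 kcal/mol; the median is 15.5 kcal/mol. The card's test on itself: each member is left out in turn and given the median of the others; the mean absolute error is 2.5 kcal/mol, and 55% of the estimates lie within two kcal/mol. Without this reaction in the count the card's median, its estimate, is 15.6 kcal/mol. Calculated, this reaction's barrier is 13.6 kcal/mol. Against the card's middle eight tenths this barrier lies inside the span. Estimate and calculation lie 2.0 kcal/mol apart, the estimate too high; on the mean the card errs by 2.5 kcal/mol, so this miss is about as large. At the saddle point, the card has C7-C9 between 2.17 Å and 2.25 Å in eight of ten reactions and estimates 2.22 Å; calculated: 2.28 Å; the card has N2-C6 between 2.26 Å and 2.41 Å in eight of ten reactions and estimates 2.36 Å; calculated: 2.34 Å.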